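The dipole `C=C/[CH:9]=[N+:3](/C)[CH2-:8]` carries a vinyl group on C9 and a methyl group on the positively charged N3, and its other end, C8, is a bare methylene with the formal negative charge. The alkene `C/[CH:1]=[CH:5]\C(F)(F)F` carries a methyl group on C1 and a trifluoromethyl group on C5. Either end of the dipole can bond to either alkene carbon, and each of these two pairings comes in an endo and an exo form, with the methyl group of the alkene as the reference group. Four paths therefore start from the same two molecules. On paths 3 and 4, C8-C1 forms and C9-C5 forms. On paths 1 and 2, C8-C5 forms and C9-C1 forms. On all four, C5-C1 drops to a single bond and C9-N3 drops to a single bond, and a ring of five atoms closes through N3, C8, C9, C1 and C5. In the ring from paths 3 and 4, the trifluoromethyl group stands on the carbon joined to C9, beside the vinyl group; in the ring from paths 1 and 2, the methyl group stands there. Path 3, endo, leads to `C=C[C@@H]1[C@@H](C(F)(F)F)[C@@H](C)CN1C`. Path 2, exo, leads to `C=C[C@@H]1[C@H](C)[C@H](C(F)(F)F)CN1C`. Path 4, exo, leads to `C=C[C@@H]1[C@H](C(F)(F)F)[C@H](C)CN1C`. Path 1, endo, leads to `C=C[C@@H]1[C@@H](C)[C@@H](C(F)(F)F)CN1C`.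

From these structures the filled orbital of the dipole would be expected to feed into the empty orbital of the alkene. The forecaster reasoned that the trifluoromethyl group would draw electron density from C5 and that attack at C1 would leave a stabilized partial negative charge on C5. The forecaster thought that the unsubstituted C8 would be the most nucleophilic end of the dipole since the vinyl group would delocalize C9. Pairing C8 with C1 and C9 with C5 should give the best orbital match, and the forecaster judged that paths 3 and 4 would lie below paths 1 and 2. The forecaster expected that the exo path of each pair would lie below its endo partner.

What follows is electronic energy at ωB97M-V/def2-TZVP on geometries from B3LYP-D3(BJ)/def2-SVP in the gas phase, with each barrier counted from the separated molecules, wherever nothing else is named. The blind forecast that the barriers would rise in the order path 4, path 3, path 2 and path 1 does not hold: in rising order of the barrier in electronic energy above the separated molecules at ωB97M-V/def2-TZVP//B3LYP-D3(BJ)/def2-SVP in the gas phase: path 2, -2.6 kcal/mol, and path 1, -2.3 kcal/mol, and path 3, -2.1 kcal/mol, about the same; path 4, -0.4 kcal/mol. The barrier in electronic energy above the separated molecules at ωB97M-V/def2-TZVP//B3LYP-D3(BJ)/def2-SVP in the gas phase of path 1 and that of path 2 lie 0.3 kcal/mol apart, which counts as about the same. Path 2 and path 1 lie too close to name a winner. Set beside path 2, the remaining two paths give two further gaps. The barrier in electronic energy above the separated molecules at ωB97M-V/def2-TZVP//B3LYP-D3(BJ)/def2-SVP in the gas phase of path 3 and that of path 2 lie 0.5 kcal/mol apart, which counts as about the same. The barrier in electronic energy above the separated molecules at ωB97M-V/def2-TZVP//B3LYP-D3(BJ)/def2-SVP in the gas phase of path 4 lies 2.2 kcal/mol above that of path 2. Across all four, the calculation gives a range of 2.2 kcal/mol between the lowest and the highest value of the barrier in electronic energy above the separated molecules at ωB97M-V/def2-TZVP//B3LYP-D3(BJ)/def2-SVP in the gas phase in the series.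

What do the four saddle points look like? For the atoms and bonds there, the charges are IAO charges and the bond orders are of Wiberg's kind, in the IAO basis, at B3LYP-D3(BJ)/def2-SVP. The transition state is early in all four paths. Two paths carry the pairing of C8 with C1 and C9 with C5. C9-C5 at the transition state of path 3, 2.58 Å, is longer than C8-C1, 2.32 Å. C8-C1 at the transition state of path 4, 2.32 Å, is shorter than C9-C5, 2.72 Å. The other two carry the pairing of C8 with C5 and C9 with C1. C8-C5 at the transition state of path 2, 2.36 Å, is shorter than C9-C1, 2.57 Å. At the transition state of path 2, C8-C5 and C9-C1 are about equally far along. C8-C5 at the transition state of path 1, 2.38 Å, is shorter than C9-C1, 2.46 Å. C8-C5 and C9-C1 are about equally far along at the transition state of path 1.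

The alkene carbons can be compared in the same way. The optimised structures have C5 with a charge of -0.26 e at the transition state of path 3 and C1 with a charge of -0.11 e. Then come C5 with a charge of -0.28 e at the transition state of path 4 and C1 with a charge of -0.11 e. Alongside stand C5 with a charge of -0.24 e at the transition state of path 2 and C1 with a charge of -0.14 e. The remaining pair is C5 with a charge of -0.25 e at the transition state of path 1 and C1 with a charge of -0.13 e.

Now the four products. For these rings, in rising order of the reaction energy in electronic energy between the separate, relaxed molecules of the two sides at ωB97M-V/def2-TZVP//B3LYP-D3(BJ)/def2-SVP in the gas phase: path 1, -71.7 kcal/mol, and path 3, -70.7 kcal/mol, about the same; path 2, -69.6 kcal/mol; path 4, -66.9 kcal/mol.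

A second set of barriers comes from the method that gave the geometries. Here the calculation gives a barrier of -6.2 kcal/mol in electronic energy above the separated molecules at B3LYP-D3(BJ)/def2-SVP in the gas phase on path 3. Next comes a barrier of -6.4 kcal/mol in electronic energy above the separated molecules at B3LYP-D3(BJ)/def2-SVP in the gas phase on path 2. Then comes a barrier of -4.4 kcal/mol in electronic energy above the separated molecules at B3LYP-D3(BJ)/def2-SVP in the gas phase on path 4. The fourth is a barrier of -5.8 kcal/mol in electronic energy above the separated molecules at B3LYP-D3(BJ)/def2-SVP in the gas phase on path 1.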